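How high is the barrier for `Fc1c(F)c(F)c([N:3]=[N+:6]=[N-:8])c(F)c1F.COC(=O)C[C:5]#[CH:9]>>COC(=O)C[c:5]1[n:8][n:6][n:3](-c2c(F)c(F)c(F)c(F)c2F)[cH:9]1`, and what happens to that number when I change the level of theory?

Let us start with the bonds, because the number belongs to them. Two new bonds have to be made: N3-C9 forms, and N8-C5 forms. No bond breaks as drawn. N6-N8 and C9-C5 stay bonded on both sides of the arrow, and in the product they are ring bonds. Now look at what each atom carries. N3 is the azide nitrogen attached to the aromatic ring with five fluorines, and N8 is the terminal nitrogen of the azide. C9 is the alkyne carbon with the hydrogen, and C5 is the alkyne carbon with the methylene that leads to the ester group. The product is a five-membered ring of three nitrogens and two carbons, with the two substituents on it.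

As drawn, from left to right, this step is a 1,3-dipolar cycloaddition of an azide to an alkyne.

Your question needs one more thing settled, and that is where the structures come from. The saddle point and the minima on both sides were optimised at B3LYP-D3(BJ)/def2-SVP. Every other level you meet here is a single point on those geometries. Three questions are then open. How high is the saddle point at the geometry's own level? What does each other level do to that barrier? And what becomes of the reaction energy from level to level?

What follows is electronic energy at B3LYP-D3(BJ)/def2-SVP in the gas phase, with each barrier counted from the separated molecules, wherever nothing else is named.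

We will take the shifts before the barriers, one basis set after another, and begin with the level that keeps the basis set of the geometry.

Going from B3LYP-D3(BJ)/def2-SVP to ωB97X-D/def2-SVP//B3LYP-D3(BJ)/def2-SVP, in electronic energy in the gas phase, raises the barrier, counted from the separated molecules, by 4.7 kcal/mol.

Now comes another functional with another basis set.

Going from B3LYP-D3(BJ)/def2-SVP to PBE0-D3(BJ)/def2-TZVP//B3LYP-D3(BJ)/def2-SVP, in electronic energy in the gas phase, raises the barrier, counted from the separated molecules, by 3.2 kcal/mol.

The third single point brings a further functional and a further basis set.

Going from B3LYP-D3(BJ)/def2-SVP to M06-2X/6-31G(d)//B3LYP-D3(BJ)/def2-SVP, in electronic energy in the gas phase, raises the barrier, counted from the separated molecules, by 4.4 kcal/mol.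

With the shifts in hand, you can read the barriers themselves in the same order. The geometry's own level gives a barrier of 11.5 kcal/mol above the separated molecules, in electronic energy at B3LYP-D3(BJ)/def2-SVP in the gas phase. The first single point gives a barrier of 16.2 kcal/mol above the separated molecules, in electronic energy at ωB97X-D/def2-SVP//B3LYP-D3(BJ)/def2-SVP in the gas phase. The second gives a barrier of 14.7 kcal/mol above the separated molecules, in electronic energy at PBE0-D3(BJ)/def2-TZVP//B3LYP-D3(BJ)/def2-SVP in the gas phase. The third gives a barrier of 15.9 kcal/mol above the separated molecules, in electronic energy at M06-2X/6-31G(d)//B3LYP-D3(BJ)/def2-SVP in the gas phase.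

That leaves the other end of the path, the ring product set against the azide and the alkyne as separate molecules. The calculation starts from a reaction energy that comes to -72.9 kcal/mol between the separate, relaxed molecules of the two sides, in electronic energy at B3LYP-D3(BJ)/def2-SVP in the gas phase. The first single point brings a reaction energy that comes to -79.8 kcal/mol between the separate, relaxed molecules of the two sides, in electronic energy at ωB97X-D/def2-SVP//B3LYP-D3(BJ)/def2-SVP in the gas phase. From the second there is a reaction energy that comes to -75.9 kcal/mol between the separate, relaxed molecules of the two sides, in electronic energy at PBE0-D3(BJ)/def2-TZVP//B3LYP-D3(BJ)/def2-SVP in the gas phase. The third closes the series with a reaction energy that comes to -78.2 kcal/mol between the separate, relaxed molecules of the two sides, in electronic energy at M06-2X/6-31G(d)//B3LYP-D3(BJ)/def2-SVP in the gas phase.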